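The drawn reaction sets three molecules on the left: `O(C)c1cccc(c1)/[CH:2]=[CH:9]/C(Nc1ncccc1)=O.[CH:6]1=[CH:1]C[CH:3]=[CH:8]1.c1(C(F)(F)F)cc(cc(c1)C(F)(F)F)NC(Nc1cc(C(F)(F)F)cc(c1)C(F)(F)F)=S>>[C@@H:3]12C[C@@H:1]([C@@H:2](c3cc(OC)ccc3)[C@@H:9]1C(=O)Nc1ccccn1)[CH:6]=[CH:8]2.FC(F)(F)c1cc(NC(=S)Nc2cc(C(F)(F)F)cc(C(F)(F)F)c2)cc(C(F)(F)F)c1`.

In the substrate, C2 and C9 are joined by a double bond. C2 carries a methoxyphenyl ring. C9 carries the amide carbonyl, and the amide nitrogen carries a pyridine ring. The cyclopentadiene is a five-membered ring, drawn with double bonds at C1-C6 and C8-C3. The diaryl thiourea stands on both sides with the same drawn bonds. Two bonds form, C2-C1 and C9-C3. C2-C9, C1-C6 and C8-C3 each drop to a single bond, and C6-C8 becomes a double bond.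

Read left to right, the step is a Diels-Alder reaction of an unsaturated carbonyl compound with a thiourea beside it.

How high should the barrier be? The forecaster was shown the structures, the bonds that change, the method and the questions, but no number. It expected the diaryl thiourea to bind the amide carbonyl oxygen with its two nitrogen-bound hydrogens, and that would draw electron density out of the alkene. The forecaster judged the amide only a moderate activating group, because its nitrogen should donate into the carbonyl. The forecaster thought the thiourea contact and the electron-poor pyridyl ring would partly offset this. The forecaster reasoned that the aryl group on C2 would slow the step, since its conjugation should be lost. It assumed that a barrier counted from a bound assembly would gain nothing from association energy.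

Which forming bond should be the shorter at the saddle point? The forecaster reasoned that polarisation by the carbonyl would make C2 the electrophilic end. It expected the thiourea contact to increase the difference between the forming bonds. It expected the aryl group on C2 to oppose that difference, so the difference should stay moderate. It therefore expected C2-C1 to be the shorter forming bond and C9-C3 the longer one.

How high is the barrier in the calculation?

The source of both energies and geometries is a neural network potential, OrbMol v2. The potential was built to copy ωB97M-V with def2-TZVPD. A small network taught on related steps at the potential's target DFT level corrected geometries and energies alike. Barriers are counted from the minimum on the reactant side, as gas-phase electronic energy; at the reactant end the molecules form a single complex.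

The calculation arrives at a barrier that comes to 18.9 kcal/mol, and the blind forecast of 19.0 kcal/mol for the barrier proved 0.1 kcal/mol too high. The whole step comes with an energy change of -19.1 kcal/mol from the first minimum to the last, where the products lie together as one complex. The start is one located arrangement of the partners, in one conformer, which need not be the lowest.

Now the bonds themselves. GFN2-xTB gave the bond orders, of Wiberg's kind. The two forming bonds show a bond order of 0.37 for C2-C1 at the transition state and a bond order of 0.27 for C9-C3. Among the diene carbons stand a bond order of 1.43 for C1-C6, a bond order of 1.41 for C6-C8 and a bond order of 1.48 for C8-C3. On the substrate side stands a bond order of 1.40 for C2-C9.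

How long are the forming bonds? For scale, the product has C2-C1 measuring 1.57 Å at the product end of the path and a C9-C3 distance of 1.57 Å at the product end of the path.

The optimised transition state has C2-C1 measuring 2.11 Å in the transition state, and the forecast of 2.15 Å for C2-C1 lay 0.04 Å too long. The same structure also has a C9-C3 length of 2.28 Å at the transition state, and the guess of 2.38 Å for C9-C3 proved 0.10 Å too long. Not drawn is a hydrogen bond at all three points, from a hydrogen on nitrogen of the diaryl thiourea to a carbonyl oxygen. A hydrogen bond that is not drawn joins another hydrogen on nitrogen of the diaryl thiourea to a carbonyl oxygen at all three points. The carbonyl group on the alkene lies under the diene (endo), and the other approach is not told here.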